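Read from left to right, `C[C:1](=[O:10])[C:9](C1CCCC1)=[C:8]=[O:7].C[C:6]#[CH:3]>>C[c:1]1[o:10][cH:3][c:6](C)[c:8](=[O:7])[c:9]1C1CCCC1` places a methyl group on C1, the carbonyl carbon of the acetyl group, and a cyclopentyl group on C9, which stands between C1 and the ketene carbon C8; O7 sits on C8. In the alkyne, C6 carries a methyl group and C3 a hydrogen. Two bonds form, O10-C3 and C8-C6, and the product ring holds six atoms: O10, C3, C6, C8, C9 and C1. C1-C9 rises to a double bond, while O10-C1 and C9-C8 each drop to a single bond and C3-C6 drops from a triple to a double bond. As drawn, from left to right, this step is a [4+2] cycloaddition of an alpha-oxoketene with an alkyne to a 4H-pyran-4-one.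

The saddle point and the minima on both sides were optimised at B3LYP-D3(BJ)/def2-SVP in the gas phase, and each further level below is a single point on those geometries. How high is the barrier, what is the reaction energy, and by how much does each number differ from level to level? Unless something else is named, an energy here is an electronic energy at B3LYP-D3(BJ)/def2-SVP in the gas phase, and a barrier is counted from the separated molecules. The step faces a barrier in electronic energy above the separated molecules at B3LYP-D3(BJ)/def2-SVP in the gas phase that comes to 20.1 kcal/mol. Between the two sides lies a reaction energy in electronic energy between the separate, relaxed molecules of the two sides at B3LYP-D3(BJ)/def2-SVP in the gas phase that comes to -63.5 kcal/mol.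

Next comes the same basis set with the dispersion term left out of the energy, which gives a barrier in electronic energy above the separated molecules at B3LYP/def2-SVP//B3LYP-D3(BJ)/def2-SVP in the gas phase that comes to 26.4 kcal/mol. Its counterpart for the overall step is a reaction energy in electronic energy between the separate, relaxed molecules of the two sides at B3LYP/def2-SVP//B3LYP-D3(BJ)/def2-SVP in the gas phase that comes to -56.9 kcal/mol. For the dispersion term alone, at B3LYP-D3(BJ)/def2-SVP, in electronic energy, the D3(BJ) dispersion term lowers the barrier, counted from the separated molecules, by 6.3 kcal/mol.

A second basis set, again with the dispersion term left out, enters with a barrier in electronic energy above the separated molecules at B3LYP/6-31G(d)//B3LYP-D3(BJ)/def2-SVP in the gas phase that comes to 24.7 kcal/mol. Beside it stands a reaction energy in electronic energy between the separate, relaxed molecules of the two sides at B3LYP/6-31G(d)//B3LYP-D3(BJ)/def2-SVP in the gas phase that comes to -57.6 kcal/mol. As for the shift, going from B3LYP-D3(BJ)/def2-SVP to B3LYP/6-31G(d)//B3LYP-D3(BJ)/def2-SVP, in electronic energy in the gas phase, raises the barrier, counted from the separated molecules, by 4.6 kcal/mol.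

With the dispersion term in place once more, a third basis set gives a barrier in electronic energy above the separated molecules at B3LYP-D3(BJ)/def2-TZVP//B3LYP-D3(BJ)/def2-SVP in the gas phase that comes to 23.9 kcal/mol. The overall step then shows a reaction energy in electronic energy between the separate, relaxed molecules of the two sides at B3LYP-D3(BJ)/def2-TZVP//B3LYP-D3(BJ)/def2-SVP in the gas phase that comes to -54.5 kcal/mol. Going from B3LYP-D3(BJ)/def2-SVP to B3LYP-D3(BJ)/def2-TZVP//B3LYP-D3(BJ)/def2-SVP, in electronic energy in the gas phase, raises the barrier, counted from the separated molecules, by 3.8 kcal/mol.

Two further functionals close the series on the same geometries. One of them yields a barrier in electronic energy above the separated molecules at M06-2X/def2-TZVP//B3LYP-D3(BJ)/def2-SVP in the gas phase that comes to 28.8 kcal/mol, with a reaction energy in electronic energy between the separate, relaxed molecules of the two sides at M06-2X/def2-TZVP//B3LYP-D3(BJ)/def2-SVP in the gas phase that comes to -56.5 kcal/mol alongside. Going from B3LYP-D3(BJ)/def2-SVP to M06-2X/def2-TZVP//B3LYP-D3(BJ)/def2-SVP, in electronic energy in the gas phase, raises the barrier, counted from the separated molecules, by 8.7 kcal/mol. The other yields a barrier in electronic energy above the separated molecules at ωB97X-D/def2-TZVP//B3LYP-D3(BJ)/def2-SVP in the gas phase that comes to 28.3 kcal/mol, paired with a reaction energy in electronic energy between the separate, relaxed molecules of the two sides at ωB97X-D/def2-TZVP//B3LYP-D3(BJ)/def2-SVP in the gas phase that comes to -57.2 kcal/mol. Going from B3LYP-D3(BJ)/def2-SVP to ωB97X-D/def2-TZVP//B3LYP-D3(BJ)/def2-SVP, in electronic energy in the gas phase, raises the barrier, counted from the separated molecules, by 8.2 kcal/mol.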